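The bonds to be made and broken in `Br[C:5]([CH:3]=[C:7]=[O:6])=[O:2].C[C:10]#[CH:4]>>C[c:10]1[o:2][c:5](Br)[cH:3][c:7](=[O:6])[cH:4]1` are these: O2-C10 and C7-C4 form, and no pair of bonded atoms comes apart. As drawn, from left to right, this step is a [4+2] cycloaddition of an alpha-oxoketene with an alkyne to a 4H-pyran-4-one. One partner, `[O:6]=[C:7]=[CH:3][C:5](=[O:2])Br`, is an acyl bromide as well as a ketene: C5 bears the bromine and the doubly bonded O2, and C7 is the ketene carbon. The other partner, `[CH:4]#[C:10]C`, is propyne, with the methyl group on C10 and a hydrogen on C4. The product, `C[c:10]1[cH:4][c:7](=[O:6])[cH:3][c:5](Br)[o:2]1`, is one molecule with a six-membered ring. In a drawing of that ring with localised double bonds, O2-C5 drops to a single bond, C3-C7 drops to a single bond, C5-C3 rises to a double bond, and the triple bond C10-C4 becomes a double bond. The methyl-bearing C10 is the alkyne end that takes O2, and the hydrogen-bearing C4 is the end that takes C7. For both reaction energies the reactant side's energy is taken off the product side's: a difference between the separate, relaxed molecules of the two sides; the class is one in which two molecules become one; energies, geometries and harmonic frequencies alike come from B3LYP-D3(BJ)/def2-SVP, gas phase. This step's reaction energy: -51.2 kcal/mol in electronic energy, -45.8 kcal/mol with zero-point energy; the correction is +5.4 kcal/mol. Joining two molecules into one turns part of their free motion into vibrations; each vibration holds zero-point energy even at absolute zero, and the product side carries more of that energy. Over 22,029 computed steps of every class in which two molecules become one (up to 28 non-hydrogen atoms), around a median of +4.5 kcal/mol, four in five of the corrections lie from +3.4 kcal/mol to +5.6 kcal/mol; for a similar step of a class not counted here: add 4.5 kcal/mol to its electronic reaction energy; margin 1.1 kcal/mol. That margin comes from the classes counted, most of them cycloadditions, and holds less often outside them. Among 277 counted steps of this class the median correction is +5.6 kcal/mol; +5.1 kcal/mol to +6.2 kcal/mol holds four in five; the step told here stands inside that range. The reaction energy with zero-point energy of a further step of this class is estimated by its electronic reaction energy plus 5.6 kcal/mol, the margin being 0.6 kcal/mol, that range's farthest reach from its median; a margin here is on the correction alone, not on the reaction energy's own accuracy. This step by the coarser rule: -46.7 kcal/mol, against -45.8 kcal/mol from the calculation, a gap of 0.9 kcal/mol, inside that rule's margin of 1.1 kcal/mol. The class's rule, worked likewise: -51.2 kcal/mol plus 5.6 kcal/mol gives -45.6 kcal/mol, 0.2 kcal/mol from the computed -45.8 kcal/mol, inside the class's margin of 0.6 kcal/mol; on this step the class's rule is the closer of the two.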